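`C[N:1]=[N+:6]=[N-:2].c1cc([C:5]#[CH:9])ccn1>>C[n:1]1[n:6][n:2][c:5](-c2ccncc2)[cH:9]1`

`CS(=O)(=O)[N:1]=[N+:6]=[N-:2].c1cc([C:5]#[CH:9])ccn1>>CS(=O)(=O)[n:1]1[n:6][n:2][c:5](-c2ccncc2)[cH:9]1`

One class holds both reactions shown: taken from left to right as drawn, either one is a 1,3-dipolar cycloaddition of an azide to an alkyne.

The single change between the two structures is the group on N1: the methyl member carries a methyl group there, the methylsulfonyl member a methylsulfonyl group, bound to N1 through its sulfur atom. On the left-hand side of each reaction stand two separate molecules: an azide, whose chain of three nitrogen atoms runs N1, N6, N2, and an alkyne, whose triple bond joins C5, which bears a pyridine ring, to C9, which bears a hydrogen atom. On the right-hand side stands one molecule, a triazole whose five-membered ring holds N1, N6, N2, C5 and C9. Two bonds form in both reactions: N1-C9 and N2-C5. Each joins an end of the azide chain to an end of the alkyne. The triple bond C9-C5 is gone, and C9 and C5 are neighbours in the ring. Also gone are the two cumulated double bonds of the azide chain and its formal charges, plus on N6 and minus on N2. The ring as drawn bears no formal charge. The changed group sits directly on N1, an atom whose bonds change: on the left-hand side N1 is the end of the azide chain, and on the right-hand side it is the ring atom that holds the new bond N1-C9.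

The structures of reactants and products were optimised once, at B3LYP-D3(BJ)/def2-SVP, and their harmonic frequencies come from that level too; both reaction energies are defined alike: the difference between the separate, relaxed molecules of the two sides, with the left-hand side subtracted; neither the level nor the medium changes: each number is a reaction energy at B3LYP-D3(BJ)/def2-SVP in the gas phase; reaction energies are ranked with their signs, the more negative being the lower, and not ranked at 1.0 kcal/mol or less apart; a molecule's zero-point-corrected energy takes in, beside the electronic energy, the energy that its harmonic vibrations keep at absolute zero.

In electronic energy, -76.8 kcal/mol is computed as the reaction energy of the methyl member, -68.8 kcal/mol as that of the methylsulfonyl member; the difference comes to 8.0 kcal/mol, and the lower value belongs to the methyl member.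

For the reaction energy in the zero-point-corrected energy the calculation returns -71.8 kcal/mol for the methyl member and -64.3 kcal/mol for the methylsulfonyl member, so that the methyl member lies 7.5 kcal/mol lower.

Subtracting the methyl member's reaction energy from the methylsulfonyl member's gives the energy of a formal exchange: the methylsulfonyl member's reaction forwards, the methyl member's backwards.

As the kind of energy changes, the methyl member's reaction energy shifts by +5.0 kcal/mol, the methylsulfonyl member's by +4.5 kcal/mol; the difference reads +8.0 kcal/mol in electronic energy and +7.5 kcal/mol in the zero-point-corrected energy and so changes by 0.5 kcal/mol.

In this class, where 697 pairs of 504 reactions are counted, by size, reaction energies shift by 5.0 kcal/mol in the median and differences change by 0.1 kcal/mol; eight in ten differences change by no more than 0.3 kcal/mol; ranking is possible in electronic energy for 438 pairs: in the zero-point-corrected energy the ranking comes out the same in 424, opposite in none, too close to call in 14; this pair was itself counted for the class.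

If a pair is a new one of this class, no correction is applied: the difference in electronic energy is taken over in the zero-point-corrected energy, and eight times out of ten that misses by 0.3 kcal/mol or less; the ranking is kept in 424 of 438 ranked pairs; a difference changes by 0.1 kcal/mol in the median, a reaction energy on its own shifts by 5.0 kcal/mol: at least twice as much; what is measured is the change of the kind of energy, not the error of the harmonic treatment.

Held against that rule, this pair's difference changes by 0.5 kcal/mol, outside the rule's 0.3 kcal/mol; the methyl member stays the lower member, in electronic energy and in the zero-point-corrected energy.

How often such an estimate holds was counted on some computed cases of the class; for further cases it may hold less often.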